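`Br/[CH:3]=[CH:7]/[CH:2]=[CH2:8].Clc1ccccc1[CH:9]=[O:4]`

One group is swapped and everything else stays. The diene `C=C/C=C/Br` is common to both reactions; the carbonyl carbon C9 of the partner carries either 2-chlorophenyl or acetoxymethyl. As drawn, the two reactions are `Br/[CH:3]=[CH:7]/[CH:2]=[CH2:8].Clc1ccccc1[CH:9]=[O:4]>>Clc1ccccc1[C@H:9]1[C@H:3](Br)[CH:7]=[CH:2][CH2:8][O:4]1` and `Br/[CH:3]=[CH:7]/[CH:2]=[CH2:8].CC(=O)OC[CH:9]=[O:4]>>CC(=O)OC[C@@H:9]1[C@@H:3](Br)[CH:7]=[CH:2][CH2:8][O:4]1`. In each, C3-C9 forms and C8-O4 forms. C9-O4, C3-C7 and C2-C8 drop to single bonds, C7-C2 rises to a double bond, and the product ring holds six atoms: C9, C3, C7, C2, C8 and O4.

Where does the swap sit relative to all this? The group stands directly on C9, an atom that gains a bond, and O4 is the neighbour of C9. Three things have to be known. Does the swap touch the barrier at all? If it does, does anything differ at C3-C9, the bond made at the carbon that bears the group? And what happens at C8-O4, the bond made at the oxygen next door?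

An energy means nothing without its terms: the level is ωB97M-V/def2-TZVP//B3LYP-D3(BJ)/def2-SVP in the gas phase, the energies are given in electronic energy and a barrier is counted from the separated molecules, unless something else is named. With those terms fixed, from the 2-chlorophenyl member to the acetoxymethyl member the barrier in electronic energy above the separated molecules at ωB97M-V/def2-TZVP//B3LYP-D3(BJ)/def2-SVP in the gas phase goes down by 1.7 kcal/mol, from 27.4 kcal/mol to 25.7 kcal/mol. A sceptic asks next whether that comparison depends on the method, and the level used for the geometries offers a check: the barrier in electronic energy above the separated molecules at B3LYP-D3(BJ)/def2-SVP in the gas phase for the acetoxymethyl member, 19.0 kcal/mol, is lower than that for the 2-chlorophenyl member, 21.5 kcal/mol.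

A barrier alone leaves the saddle points unseen. In both members the reacting atoms form a ring of six atoms at the transition state, and the shape is exo in both. Talk of progress along a bond needs a definition as well: by bond order is meant the Wiberg bond order in the IAO basis, at B3LYP-D3(BJ)/def2-SVP.

What are the actual distances? The optimised structures have C3-C9 at 2.15 Å and C8-O4 at 1.91 Å at the transition state of the 2-chlorophenyl member, and C3-C9 at 2.15 Å and C8-O4 at 1.98 Å at the transition state of the acetoxymethyl member. Has one new bond come further than the other within a member? In the calculation, at the transition state of the 2-chlorophenyl member, C8-O4 and C3-C9 are about equally far along, and at the transition state of the acetoxymethyl member, C3-C9 and C8-O4 are about equally far along. Where on the path do the two saddle points stand? Here the transition state is central in both members.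

Now the two members side by side, starting from the bond at the substituted carbon: the two members are about the same in the C3-C9 distance, the share of its change in bond order that C3-C9 has made and the share of its change in bond order that C8-O4 has made, all at the transition state. What remains to be tested is where each step ends, and the reaction energy in electronic energy between the separate, relaxed molecules of the two sides at ωB97M-V/def2-TZVP//B3LYP-D3(BJ)/def2-SVP in the gas phase for the 2-chlorophenyl member, -26.4 kcal/mol, is higher than that for the acetoxymethyl member, -29.2 kcal/mol.

That leaves the bond at the oxygen. Does anything separate the members there? Measured across the gap between the two atoms, C8-O4 at the transition state of the acetoxymethyl member, 1.98 Å, is longer than that bond at the transition state of the 2-chlorophenyl member, 1.91 Å.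

Does the barrier go along with the C8-O4 distance in this pair?

In this pair the lower barrier in electronic energy above the separated molecules at ωB97M-V/def2-TZVP//B3LYP-D3(BJ)/def2-SVP in the gas phase goes with the longer C8-O4 distance at the transition state.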